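`Cc1cccc(-[n:4]2[n:9][c:5](C)[o:1][c:6]2=O)c1`

Two bonds have to break, C5-O1 and N4-C6, and nothing has to form between atoms that start out unbonded. C6-O1 rises to a double bond. C5-N9 is a double bond as drawn in the ring and a triple bond as drawn in the product.

The starting material is `Cc1cccc(-n2nc(C)oc2=O)c1`. As drawn it is a five-membered ring holding two adjacent nitrogens, one oxygen and two carbons, with an aryl group and a methyl group as substituents and one exocyclic carbonyl oxygen. With labels it reads `Cc1cccc(-[n:4]2[n:9][c:5](C)[o:1][c:6]2=O)c1`.

Walking round the ring: N4 carries the aryl group, a meta-tolyl ring, and is bonded to N9 and C6. N9 is bonded to C5 and bears no substituent. C5 carries the methyl group and is bonded to O1. O1 links C5 to C6 and bears no substituent. C6 is the carbonyl carbon, with the exocyclic oxygen on it. The groups next to the reacting atoms are therefore the methyl group on C5, the meta-tolyl ring on N4 and the carbonyl oxygen on C6.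

Cutting the ring at those two places leaves two fragments. One is `O=[C:6]=[O:1]`, carbon dioxide, made of C6, O1 and the exocyclic oxygen. The other is `CC#[N+][N-]c1cccc(C)c1`, labelled `Cc1cccc([N-:4][N+:9]#[C:5]C)c1`, an open chain running from C5 through N9 to N4. The methyl group stays on C5 and the meta-tolyl ring stays on N4, so both substituents end up at the two ends of that chain. As drawn, this product has a formal plus charge on N9 and a formal minus charge on N4, while the starting ring carries no formal charges. The meta-tolyl ring and its own methyl group come through unchanged as drawn.

As drawn, this reaction is a loss of carbon dioxide from a 1,3,4-oxadiazol-2(3H)-one to a nitrile imine; a card of that class is counted over 33 such reactions that we have computed ourselves, each with a path that joins its two ends; all of them start from a 1,3,4-oxadiazol-2(3H)-one with a methyl, phenyl or pentafluorophenyl group at position 5 and a carbon-bound group on the nitrogen at position 3; the same holds of this reaction, which is not one of them. A barrier counts from the minimum at the reactant end of the path; all energies are electronic, at ωB97M-V/def2-TZVP//B3LYP-D3(BJ)/def2-SVP in the gas phase. From 57.3 kcal/mol to 60.1 kcal/mol run the middle eight tenths of the card's barriers; their median, 59.2 kcal/mol, is what the card estimates for this reaction. Tried on its own members, each left out in turn, the median of the others misses the calculated barrier by 0.9 kcal/mol on the mean; 88% of these estimates lie within two kcal/mol. Calculated, this reaction's barrier is 59.9 kcal/mol. This barrier lies inside the span in which eight of ten of the card's barriers lie. The estimate came out 0.7 kcal/mol too low, a miss about as large as the card's mean error of 0.9 kcal/mol. At the saddle point, for C5-O1 eight of ten of the card's reactions have 2.27 Å to 2.46 Å; their median, the estimate, is 2.30 Å, and the calculation gives 2.30 Å, 0.00 Å from it; for N4-C6 eight of ten of the card's reactions have 1.66 Å to 1.78 Å; their median, the estimate, is 1.76 Å, and the calculation gives 1.76 Å, 0.00 Å from it. Judged by how far the bond changes have come, the transition state is late.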